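I start with what is drawn. One molecule is `C=[C:4]=[C:2]=O`. Its C2 bears the oxygen and is doubly bonded to C4. C4 in turn bears a terminal methylene end through a further double bond. The other molecule is `C/[CH:3]=[CH:1]\C`. C1 and C3 are joined by a double bond, and each carries one methyl group and one hydrogen.

Now the product, `C=[C:4]1[C:2](=O)[CH:1](C)[CH:3]1C`. I read off the changes. C1-C2 forms. C3-C4 forms. C1-C3 drops to a single bond. C2-C4 drops to a single bond. The carbonyl oxygen stays on C2, the methylene end stays on C4, the methyl groups stay on C1 and C3. At the saddle point the reacting atoms form a ring of four atoms: C1, C2, C4, C3.

The geometries of the saddle point and of the minima on both sides were optimised at B3LYP-D3(BJ)/def2-SVP. Every other level is a single point on them.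

My questions are plain. How high is the barrier at the level of the geometries? What do the other levels give? How far does the number move from one level to the next?

I need a convention here: unless something else is named, an energy here is an electronic energy at B3LYP-D3(BJ)/def2-SVP in the gas phase, and a barrier is counted from the separated molecules.

I take the levels in turn, and the calculation gives the climb for each: on the geometries optimised at B3LYP-D3(BJ)/def2-SVP, the saddle point's and those of the minima on both sides, the barrier in electronic energy above the separated molecules in the gas phase comes to 20.3 kcal/mol at B3LYP/def2-SVP, 15.5 kcal/mol at ωB97M-V/def2-TZVP and 13.9 kcal/mol at B3LYP-D3(BJ)/def2-SVP.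

Next the part of the dispersion term, which the calculation separates out: at B3LYP-D3(BJ)/def2-SVP, in electronic energy, the D3(BJ) dispersion term lowers the barrier, counted from the separated molecules, by 6.4 kcal/mol.

That leaves the step to the other functional and basis set, where going from B3LYP-D3(BJ)/def2-SVP to ωB97M-V/def2-TZVP//B3LYP-D3(BJ)/def2-SVP, in electronic energy in the gas phase, raises the barrier, counted from the separated molecules, by 1.6 kcal/mol.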